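`C=C/[CH:3]=[N+:4](/C)[O-:9].COC[N:6]=[CH2:7]>>C=C[C@H:3]1[N:4](C)[O:9][CH2:7][N:6]1COC`

`CC(=O)/[CH:3]=[N+:4](/C)[O-:9].COC[N:6]=[CH2:7]>>COC[N:6]1[C@@H:3](C(C)=O)[N:4](C)[O:9][CH2:7]1`

Taken from left to right as drawn, each of the two reactions is a 1,3-dipolar cycloaddition of a nitrone to an imine.

Both reactions share the imine on the left-hand side, which has the double bond N6-C7 and carries a methoxymethyl group on N6. Both also share the core of the nitrone beside it: C3 is doubly bonded to N4, and N4 bears a methyl group, a formal positive charge and O9, which has a formal negative charge. On the right-hand side of each reaction stands one molecule, with a ring of five atoms running C3, N4, O9, C7, N6 and back to C3. For the vinyl member and the acetyl member alike, C3-N6 forms and O9-C7 forms. C3-N4 drops to a single bond, N6-C7 drops to a single bond, and the two formal charges are gone. One group differs: the vinyl member has a vinyl group on C3, and the acetyl member has an acetyl group there. C3 is an atom whose bonds change. On the left-hand side the group stands directly on this atom of the double bond C3-N4; on the right-hand side it stands directly on this ring carbon, which is bonded to N4 and N6. The group's own double bond, carbon to carbon in the vinyl member and carbon to oxygen in the acetyl member, begins at the atom attached to C3 and is drawn unchanged on the right-hand side.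

A difference of 1.0 kcal/mol or less is too close to call; above that, the lower reaction energy is the more negative or less positive one; one definition serves both members: right-hand side less left-hand side, taken between the separate, relaxed molecules of the two sides; gas phase and electronic energy are common to the four reaction energies; the same structures, those optimised at B3LYP-D3(BJ)/def2-SVP, are used at both levels.

For the reaction energy at M06-2X/def2-TZVP the calculation returns -22.1 kcal/mol for the vinyl member and -27.0 kcal/mol for the acetyl member; the difference comes to 4.9 kcal/mol, and the lower value belongs to the acetyl member.

At ωB97M-V/def2-TZVP, -23.6 kcal/mol is computed as the reaction energy of the vinyl member, -27.8 kcal/mol as that of the acetyl member: a difference of 4.2 kcal/mol, and the acetyl member lies lower.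

The difference, the acetyl member's reaction energy less the vinyl member's, is what a formal exchange would cost or give: the acetyl member's reaction forwards together with the vinyl member's backwards.

As the level changes, the vinyl member's reaction energy shifts by -1.5 kcal/mol, the acetyl member's by -0.8 kcal/mol: the difference goes from -4.9 kcal/mol to -4.2 kcal/mol, a change of 0.7 kcal/mol.

For 30 counted pairs from 44 reactions of the class, the median shift of a reaction energy is 0.4 kcal/mol in size, the median change of a difference 0.4 kcal/mol; eight in ten differences change by 0.6 kcal/mol or less; a lower member can be named at M06-2X/def2-TZVP in 23 pairs: at ωB97M-V/def2-TZVP the same member is lower in 23, the other in none, and the call is too close in none; this pair is one of the pairs counted for the class.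

For a pair of the class that was not counted, the difference at M06-2X/def2-TZVP serves as the estimate at ωB97M-V/def2-TZVP, to within 0.6 kcal/mol eight times out of ten; the ranking is kept in 23 of 23 ranked pairs; in this class one reaction energy alone shifts no more than a difference changes: 0.4 kcal/mol against 0.4 kcal/mol in the median; the accuracy of either level is not what these counts test.

Held against that rule, this pair's difference changes by 0.7 kcal/mol, outside the rule's 0.6 kcal/mol; the ranking is the same both times: the acetyl member lies lower at M06-2X/def2-TZVP and at ωB97M-V/def2-TZVP.

How often such an estimate holds was counted on some computed cases of the class; for further cases it may hold less often.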